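Exam question: describe the path of the reaction `C[C:7](C)=[CH:4][C:3](C)(O)[O:9]O>>C[C:7](C)([O:9]O)/[CH:4]=[C:3](/C)O`.

At the reactant end of the path stands `C[C:7](C)=[CH:4][C:3](C)(O)[O:9]O`, with all its bonds as drawn. C3 is a saturated carbon with four different partners: a methyl group, a hydroxyl group, C4 and O9, the inner oxygen of the hydroperoxy group. C4 carries one hydrogen and is double-bonded to C7, and C7 carries two methyl groups.

The other end of the path is `C[C:7](C)([O:9]O)/[CH:4]=[C:3](/C)O`. Here O9 is bonded to C7, which is a saturated carbon with its two methyl groups, C4 and the hydroperoxy group. C3 has kept its methyl and hydroxyl groups and is double-bonded to C4. The hydrogen on C4 stays on C4, and the hydroxyl group on O9 stays on O9.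

Reading the two structures side by side gives the bond changes. C7-O9 forms and C3-O9 breaks. C7-C4 drops to a single bond, and C3-C4 rises to a double bond. The hydroperoxy group thus moves from C3 to C7, and C4 lies between the two carbons. At the transition state the reacting atoms C3, C4, C7 and O9 form a ring of four atoms.

For the bonds, the bond orders are of Wiberg's kind, in the IAO basis and the charges are IAO charges. For the energies, the level is B3LYP-D3(BJ)/def2-SVP in the gas phase and the energies are given in electronic energy, unless something else is named; a barrier is counted from the minimum at the reactant end of the path.

The atom to watch is O9, with its bonds to C3 and C7. At 25% of the stretch of the path in which the bonds change the electronic energy at B3LYP-D3(BJ)/def2-SVP in the gas phase is 40.5 kcal/mol above the minimum at the reactant end of the path, with C7-O9 at 2.39 Å (bond order 0.12), C3-O9 at 1.90 Å (0.55).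

Where does the transition state lie? The transition state lies at 51% of the stretch of the path in which the bonds change, and judged by how far the bond changes have come, the transition state is central.

How high is it? The calculation gives a barrier of 47.7 kcal/mol in electronic energy above the minimum at the reactant end of the path at B3LYP-D3(BJ)/def2-SVP in the gas phase. Beside it stands a barrier of 53.8 kcal/mol in electronic energy above the minimum at the reactant end of the path at ωB97M-V/def2-TZVP//B3LYP-D3(BJ)/def2-SVP in the gas phase.

The two bonds to read at this saddle point are again C7-O9 and C3-O9. At 51% of the stretch of the path in which the bonds change the electronic energy at B3LYP-D3(BJ)/def2-SVP in the gas phase is 47.7 kcal/mol above the minimum at the reactant end of the path, with C7-O9 at 2.20 Å (bond order 0.31), C3-O9 at 2.22 Å (0.28). The point at 51% of that stretch is not the path's end: its energy stands 43.7 kcal/mol above the minimum at the product end of the path. The step carries a 4.0 kcal/mol reaction energy in electronic energy between the minima at the two ends of the path at B3LYP-D3(BJ)/def2-SVP in the gas phase.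

Do C3-O9 and C7-O9 change together or one after the other? Along the path C7-O9 lags behind C3-O9. The path runs in one stage. In terms of position on the path, C3-O9 is half changed at 33% of the stretch of the path in which the bonds change, and C7-O9 is half changed at 67% of that stretch.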